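The first thought on seeing `COC(=O)[C:8]1=[C:6](C(C)C)[N:10](C)[C:3](=[O:4])[C:2]1=[O:5]>>COC(=O)[C:8](/[C:6](C(C)C)=[N:10]/C)=[C:2]=[O:5].[C-:3]#[O+:4]` goes to the ring carbonyl carbon. That carbon is C3; it stands between N10 and C2 and carries O4. As drawn, from left to right, this step is a loss of carbon monoxide from a pyrrole-2,3-dione to an imidoylketene.

What does the drawing require? The ring of the reactant has five atoms: N10, C3, C2, C8 and C6. Two bonds break, N10-C3 and C3-C2, so C3 leaves the ring with O4 and departs as carbon monoxide. O5 stays on C2. What remains opens to a chain in which C2-C8 rises to a double bond, C8-C6 drops to a single bond and N10-C6 rises to a double bond, while in the departing carbon monoxide C3-O4 rises to a triple bond. The ester group stays on C8, the isopropyl group on C6 and the methyl group on N10.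

Which of the two ring bonds should stretch further? The forecaster judged N10-C3 to be an amide bond strengthened by donation from the nitrogen lone pair. It reasoned that this bond would be the part of the motion least willing to advance. The forecaster thought C3-C2 weak from the start because both of its carbonyl carbons carry partial positive charge. It expected C3-C2 to stretch furthest and to end up past the point of being a bond. N10-C3 should be stretched less and should stay partly bonded.

What should the whole fragmentation cost? The forecaster expected carbon monoxide to be a good leaving fragment. The ester group on C8 and the alkyl group on C6 should help by delocalizing the developing system. The forecaster reasoned that two ring bonds would still have to be broken in a small ring. It assumed that no strong driving force would pay for this, and it concluded that the step would still cost a fair amount.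

Where on the path should the saddle point sit? The forecaster pictured one ring bond largely gone and the other partly gone, with the ketene unfinished. It concluded that the transition state would sit near the middle of the path.

Now the calculation, and the energies come before the geometry. Here what follows is enthalpy at B3LYP-D3(BJ)/def2-SVP in the gas phase wherever nothing else is named, with each barrier counted from the reactant at its lowest located minimum. Between the two sides of the drawn reaction stands a 39.1 kcal/mol reaction energy in enthalpy between the separate, relaxed molecules of the two sides at B3LYP-D3(BJ)/def2-SVP in the gas phase. The climb from the reactant comes out as a barrier of 47.1 kcal/mol in enthalpy above the reactant at its lowest located minimum at B3LYP-D3(BJ)/def2-SVP in the gas phase. The blind forecast of 35.0 kcal/mol for the barrier in enthalpy above the reactant at its lowest located minimum at B3LYP-D3(BJ)/def2-SVP in the gas phase was 12.1 kcal/mol too low.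

The amide bond of the ring comes next. The computed path takes it from N10-C3 at 1.40 Å at the reactant end of the path to N10-C3 at 2.10 Å at the transition state. The forecast of 1.75 Å for N10-C3 was 0.35 Å too short.

And the bond between the two carbonyl carbons? The optimised structures have C3-C2 at 1.56 Å at the reactant end of the path and C3-C2 at 2.28 Å at the transition state. The forecast of 2.05 Å for C3-C2 was 0.23 Å too short.

The last question concerns the bonds themselves at the saddle point. Here the bond orders are of Wiberg's kind, in the IAO basis and the charges are IAO charges. For the two ring bonds that break, the bond order of C3-C2 at the transition state, 0.23, is smaller than that of N10-C3, 0.30. Along the chain that remains, the optimised structure has an N10-C6 bond order of 1.76 at the transition state, a C2-C8 bond order of 1.44 and a C8-C6 bond order of 1.06. The two oxygen-bearing carbons show a C3-O4 bond order of 2.33 and a C2-O5 bond order of 2.04. Along the path the bonds change in one stage. The two breaking bonds have a synchronicity of 1.00 at the transition state. On average the two breaking bonds stand at 74% of their change in bond order at the transition state. The blind forecast that the transition state would be central does not hold: the transition state is late. On the same geometries the more reliable ωB97M-V/def2-TZVP gives this step a reaction energy of +28.2 kcal/mol in enthalpy.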